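`C=C/[CH:2]=[N+:7](/C)[O-:8].C1COC([C:4]#[N:5])O1`

Can you find C2-N5 and O8-C4, the bonds that have to be made, and C2-N7 and N5-C4, the bonds that have to lose a bond order? Take the reaction as drawn: `C=C/[CH:2]=[N+:7](/C)[O-:8].C1COC([C:4]#[N:5])O1>>C=C[C@@H:2]1[N:7](C)[O:8][C:4](C2OCCO2)=[N:5]1`. As drawn, from left to right, this step is a 1,3-dipolar cycloaddition of a nitrone to a nitrile.

Start on the left. One partner is the nitrone: C2 is double-bonded to N7, N7 carries a formal positive charge and a methyl group, and O8, bonded to N7, carries the formal negative charge. C2 bears one hydrogen and a vinyl group. The other partner is the nitrile: C4 is triply bonded to N5. The group on C4 is a ring of five atoms, two of them oxygen, attached through the carbon that stands between those oxygens. What is new on the right? C2-N5 forms, and O8-C4 forms. What is gone? C2-N7 drops to a single bond, N5-C4 drops from a triple to a double bond, and no pair of atoms comes apart. The product is one molecule without formal charges, built on a ring of five atoms that runs C2, N5, C4, O8, N7. C2 is drawn there as a stereocentre, with its hydrogen, its vinyl group, N5 and N7 as four different neighbours.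

By reaction energy is meant the difference between the separate, relaxed molecules of the two sides; the two levels differ in how the energy is computed, not in the structures: the geometries are those of B3LYP-D3(BJ)/def2-SVP; all energies are electronic energies in the gas phase. For this step the calculation gives a reaction energy of -16.0 kcal/mol at B3LYP/def2-SVP and of -22.5 kcal/mol at B3LYP-D3(BJ)/def2-SVP, a shift of -6.5 kcal/mol. Among the 67 steps counted for this class, the same change of level shifts the reaction energy by -5.8 kcal/mol in the median, by -6.9 kcal/mol to -4.8 kcal/mol in eight of ten; this step, one of those counted, lies inside that span. For a further step in this class, the estimate of the reaction energy at B3LYP-D3(BJ)/def2-SVP is the value at B3LYP/def2-SVP less 5.8 kcal/mol, allowing 1.1 kcal/mol (how far that span reaches from its median); what the margin covers is the shift's spread among the counted steps, not the error of either level. Worked on this step, -16.0 kcal/mol less 5.8 kcal/mol makes -21.8 kcal/mol, where B3LYP-D3(BJ)/def2-SVP gives -22.5 kcal/mol; the two values lie 0.7 kcal/mol apart, inside the margin.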